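`C=CC[N+:3](=[CH2:7])[O-:5].N#C/[CH:4]=[CH:2]/C#N`

A single group separates the two reactions: N3 carries an allyl group in `C=CC[N+](=C)[O-]` and a cyclopropyl group in `C=[N+]([O-])C1CC1`. The other reactant, `N#C/C=C/C#N`, is the same in both. Drawn with labels, the allyl member is `C=CC[N+:3](=[CH2:7])[O-:5].N#C/[CH:4]=[CH:2]/C#N>>C=CC[N:3]1[CH2:7][C@H:4](C#N)[C@@H:2](C#N)[O:5]1` and the cyclopropyl member is `C1CC1[N+:3](=[CH2:7])[O-:5].N#C/[CH:4]=[CH:2]/C#N>>N#C[C@H:4]1[CH2:7][N:3](C2CC2)[O:5][C@@H:2]1C#N`. In each, C7-C4 and O5-C2 form in the same step, and the product holds a ring of five atoms: N3, C7, C4, C2 and O5. C7-N3 and C4-C2 each drop to a single bond. The varied group stands on N3, which keeps its three neighbours from reactant to product and gains no new bond. C7 and O5, two of those neighbours, each gain one. The change therefore sits next to atoms that gain a bond, and on neither new bond itself.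

What does a group in this position do to the barrier? Does a difference show at C7, at O5, or at the atoms of the other reactant? How evenly do the two new bonds develop, and where does the step end?

What follows is electronic energy at ωB97M-V/def2-TZVP on geometries from B3LYP-D3(BJ)/def2-SVP in the gas phase, with each barrier counted from the separated molecules, wherever nothing else is named. For this pair, from the cyclopropyl member to the allyl member the barrier in electronic energy above the separated molecules at ωB97M-V/def2-TZVP//B3LYP-D3(BJ)/def2-SVP in the gas phase goes down by 2.8 kcal/mol, from 7.4 kcal/mol to 4.6 kcal/mol.

Next come the two saddle points. The bond orders are of Wiberg's kind, in the IAO basis and the charges are IAO charges, at B3LYP-D3(BJ)/def2-SVP. Each saddle point has the reacting atoms in a ring of five atoms, and the transition state is central in both members. The inspection starts at C7 and O5, the neighbours of N3, and at C2, the other end of O5-C2. Across these atoms and the two new bonds, the two members are about the same in the mean share of their change in bond order that the two forming bonds have made, the charge on C7, the charge on O5 and the charge on C2, all at the transition state. One reacting atom remains: C4, the other end of C7-C4. The calculation has C4 with a charge of -0.19 e at the transition state of the cyclopropyl member, beside C4 with a charge of -0.21 e at the transition state of the allyl member.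

How evenly do C7-C4 and O5-C2 change? The synchronicity at the transition state of the cyclopropyl member, 0.84, is smaller than that at the transition state of the allyl member, 0.95. And where does the step end? The reaction energy in electronic energy between the separate, relaxed molecules of the two sides at ωB97M-V/def2-TZVP//B3LYP-D3(BJ)/def2-SVP in the gas phase for the cyclopropyl member, -32.2 kcal/mol, and that for the allyl member, -32.5 kcal/mol, are about the same. A second pair of barrier values closes the comparison: the barrier in electronic energy above the separated molecules at B3LYP-D3(BJ)/def2-SVP in the gas phase for the allyl member, 0.4 kcal/mol, is lower than that for the cyclopropyl member, 2.5 kcal/mol.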